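Four bonds change in `CO[C:2]1=[N:3][C@H:1](C(C)(C)C)[CH2:8]1>>CO[C:2](/[N:3]=[CH:1]/C(C)(C)C)=[CH2:8]`: C8-C1 breaks, C8-C2 rises to a double bond, N3-C1 rises to a double bond, and C2-N3 drops to a single bond.

What is the starting molecule? It is a four-membered ring made of C1, N3, C2 and C8. The ring's one double bond joins C2 and N3. C1 and C8 are saturated carbons, joined to each other by the single bond that is to break.

What is the product? It has no ring. The same four atoms form an open chain in the order C8, C2, N3, C1, with a double bond at each end of the chain and a single bond in the middle.

The step drawn here, read from left to right, is a four-electron ring opening of a 1-azetine.

Does any bond form between atoms that were apart? No. C8-C1 is the one bond that breaks, and no bond forms. The links C8-C2, C2-N3 and N3-C1 stay in place from one side to the other and change their order.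

What does each reacting atom carry? C1 bears a tert-butyl group and one hydrogen. The carbon of that group bonded to C1 carries three methyl groups and no hydrogen. In the reactant C1 is a stereocentre, drawn with a defined configuration. In the product C1 is doubly bonded to N3 and keeps its tert-butyl group and its hydrogen, so the stereocentre is gone.

C2 bears a methoxy group on both sides of the arrow, with the oxygen bonded directly to C2. C8 is a methylene carbon in the ring and a methylene end in the chain, and it keeps its two hydrogens. N3 carries no group at all, in the reactant or in the product.

Does anything move besides the bonds among these four atoms? No hydrogen shifts from one atom to another, and the methoxy and tert-butyl groups stay on the carbons that bear them.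

How far along the path from ring to chain does the saddle point of this step lie?

Counted from the minimum at the reactant end of the path, the energies are electronic, at B3LYP-D3(BJ)/def2-SVP in the gas phase; how far a bond has come is measured by the share made of its change in Wiberg bond order from end to end of the path. 33.8 kcal/mol up to the saddle point, +2.5 kcal/mol from end to end of the path. The saddle point in numbers: C8-C1 2.18 Å (bond order 0.54). There the breaking bond has come 48% of its way; in its class, 284 steps computed alike, the median is 46% and eight of ten lie between 44% and 50%: this step lies inside that span. Of these steps the half with a reaction energy of -6.2 kcal/mol or under has its saddle points at a median of 45%, the other half at 47%: in this class the bonds have come less far at the saddle points of the more downhill steps; this step is of the less downhill half. Taken class by class, 87 classes computed alike: the classes' saddle points lie at a median of 27% in the third with the most downhill median reaction energies (-107.9 kcal/mol to -31.5 kcal/mol), 39% in the middle third, 51% in the third at the uphill end (-9.5 kcal/mol to +39.7 kcal/mol); this step's class, at -6.2 kcal/mol, belongs to the last third; for related steps textbooks know this direction, the more downhill the earlier the saddle point, as the Hammond postulate. Within 4 points of the median of this step's class: there lie eight of ten or more of its steps, and so much a next step of the class has to allow for; less far the more downhill that next step is.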